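Where on its path does the saddle point of this step lie, `C[C@]1([Si](C)(C)C)C[C@H:9]2[CH:2]=[N:1][C@@H:6]1[N:7]=[N:3]2>>C[C@]1([Si](C)(C)C)C[CH:9]=[CH:2][N:1]=[CH:6]1.[N:3]#[N:7]`?

Let us begin with what the drawing puts on and next to the reacting atoms. C9 carries one hydrogen and is bonded to a ring methylene group. C6 also carries one hydrogen, and it is bonded to a quaternary ring carbon. That quaternary carbon bears a methyl group and a trimethylsilyl group. It is also bonded to the methylene group, which places it two bonds from C9. C2 carries one hydrogen. N1, N3 and N7 carry neither hydrogen nor any group.

Now take the whole reactant, `C[C@]1([Si](C)(C)C)C[C@H:9]2[CH:2]=[N:1][C@@H:6]1[N:7]=[N:3]2`. It is bicyclic, and C9 and C6 are its bridgeheads. Three bridges of two atoms each join them. The first is C2 and N1, linked by a double bond. The second is N3 and N7, also linked by a double bond. The third is the methylene group with the quaternary carbon, linked by a single bond. On the right of the arrow stand two molecules. The first, `C[C@@]1([Si](C)(C)C)C=NC=CC1`, is a single six-membered ring with one nitrogen atom in it. The second, `N#N`, is dinitrogen.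

The step drawn here, read from left to right, is a retro-Diels-Alder loss of dinitrogen from the bicyclic adduct of an azine and an alkene.

Let us go through the step bond by bond. Two bonds break: C9-N3 and N7-C6. Those two breaks free N3 and N7 from the bicycle, and the pair leaves as dinitrogen, with N3-N7 drawn as a triple bond. In the ring that stays, C9-C2 rises to a double bond. C6-N1 rises to a double bond as well. N1-C2 drops to a single bond.

Read the new ring by walking around it from the methylene group: C9, C2, N1, C6, then the quaternary carbon, which closes back onto the methylene group. The hydrogens on C9, C2 and C6 stay on their atoms. The methyl and trimethylsilyl groups stay on the quaternary carbon, which keeps all four of its neighbours.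

How far have C9-N3 and N7-C6 come at the saddle point, and where does this step stand among steps of its kind?

A bond's progress is the share made of its change in Wiberg bond order from end to end of the path; the energies, electronic, in the gas phase, at B3LYP-D3(BJ)/def2-SVP, count from the minimum at the reactant end of the path. 6.9 kcal/mol up to the saddle point, -34.4 kcal/mol from end to end of the path. The saddle point has C9-N3 at 1.84 Å (bond order 0.57) and N7-C6 at 1.78 Å (bond order 0.60). At the saddle point the two breaking bonds have come 37% of their way on the mean; its class, 376 steps computed alike, has a median of 39%, with eight of ten from 36% to 42%: this step lies at the lower edge of that span, within a point of its end. Halved at the median of their reaction energies, -35.3 kcal/mol, these steps show a median of 38% at the saddle points of the more downhill half and of 39% in the other half: within a point of each other: in this class the two halves do not part; this step is of the less downhill half. Over 167 classes computed alike the classes' saddle points lie at a median of 26% in the most downhill third of the classes, by their median reaction energies (-107.9 kcal/mol to -35.0 kcal/mol), of 39% in the middle third and of 51% in the third at the uphill end (-7.8 kcal/mol to +38.4 kcal/mol); this step's class, at -35.3 kcal/mol, stands in the first third; for related steps textbooks know this direction, the more downhill the earlier the saddle point, as the Hammond postulate. Eight of ten or more of the steps of this step's class keep within 3 points of its median; allow for as much on a next step of the class.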